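`O=[C:8]1[CH:1]=[CH:3][C@H:2]1Oc1ccccc1>>O=[C:8]=[CH:1]/[CH:3]=[CH:2]\Oc1ccccc1`

`C[Si](C)(C)[C@@H:2]1[CH:3]=[CH:1][C:8]1=O>>C[Si](C)(C)/[CH:2]=[CH:3]\[CH:1]=[C:8]=O`

Read from left to right, both reactions drawn here are of one class: each is an electrocyclic ring opening of a cyclobutenone to a vinylketene.

Same core in both members: a four-membered carbon ring made of C8, C1, C3 and C2. C8 is the carbonyl carbon, C1 and C3 share the ring double bond, and C2 is the saturated ring carbon, bonded to C8 and C3 and carrying one hydrogen and one substituent. The bond changes are shared as well. C8-C2 breaks, and no new bond forms between atoms that were apart. C8-C1 rises to a double bond, C3-C2 rises to a double bond, and C1-C3 drops to a single bond. That opens the ring into a chain of four carbons, with the oxygen still on C8.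

The one group that changes stands on C2. In the phenoxy member, C2 bears an oxygen that links it to a phenyl ring. In the trimethylsilyl member, C2 bears a silicon atom with three methyl groups. In both, the group sits directly on a reacting atom, one that loses a bond. The products are vinylketenes: C8 is the ketene carbon, bonded doubly to oxygen and to C1, and the group stays on C2, at the chain end opposite the ketene.

Either member's barrier starts from the reactant at its lowest located minimum; two barriers that lie 1.0 kcal/mol or less apart count as too close to call; the kind of energy and the medium stay the same throughout: electronic energy, in the gas phase; the geometries come from B3LYP-D3(BJ)/def2-SVP for both levels.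

The phenoxy member comes to a barrier of 35.0 kcal/mol at M06-2X/def2-TZVP, the trimethylsilyl member to one of 23.0 kcal/mol; between the two lies a gap of 12.0 kcal/mol, the trimethylsilyl member being the lower.

The phenoxy member's barrier stands at 35.9 kcal/mol and the trimethylsilyl member's at 23.5 kcal/mol at ωB97M-V/def2-TZVP; the gap is 12.4 kcal/mol, and the lower barrier is the trimethylsilyl member's.

The phenoxy member's barrier moves by +0.9 kcal/mol from M06-2X/def2-TZVP to ωB97M-V/def2-TZVP, the trimethylsilyl member's by +0.5 kcal/mol; taken as the trimethylsilyl member's barrier less the phenoxy member's, the gap is -12.0 kcal/mol at M06-2X/def2-TZVP and -12.4 kcal/mol at ωB97M-V/def2-TZVP, a move of 0.4 kcal/mol.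

For the 350 pairs counted in this class, which 307 reactions make up, the median size of a barrier's move is 0.8 kcal/mol, that of a gap's move 0.2 kcal/mol; 0.4 kcal/mol or less holds for eight of ten gaps; where the gap is called at M06-2X/def2-TZVP, in 223 pairs, the order holds at ωB97M-V/def2-TZVP in 205, turns in none and is too close to call in 18; this pair is one of those counted.

If a further pair of this class is in question, the gap at ωB97M-V/def2-TZVP is estimated as the gap at M06-2X/def2-TZVP, plus or minus 0.4 kcal/mol in eight cases of ten; the barriers themselves move at least twice as far: 0.8 kcal/mol in the median against 0.2 kcal/mol; none of these numbers says how accurate either level is.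

The gap of this pair moves by 0.4 kcal/mol, which lies within the 0.4 kcal/mol of eight in ten; the order of the two holds, with the trimethylsilyl member the lower at M06-2X/def2-TZVP as at ωB97M-V/def2-TZVP.

How often such an estimate holds was counted on some computed cases of the class; for further cases it may hold less often.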